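`C[Si](C)(C)C[C@H:1]1[C:9](=O)[CH:5]=[C:4]1C(F)(F)F`

Question: how high is the barrier of the step below, and which numbers can stand for it at one and the same saddle point? C1 bears the trimethylsilylmethyl group and a hydrogen, and it is bonded to the carbonyl carbon C9 and to C4. C4 carries the trifluoromethyl group and is double-bonded to C5, which holds a hydrogen and is bonded to C9. The step as drawn is `C[Si](C)(C)C[C@H:1]1[C:9](=O)[CH:5]=[C:4]1C(F)(F)F>>C[Si](C)(C)C/[CH:1]=[C:4](\C(F)(F)F)[CH:5]=[C:9]=O`. The step drawn here, read from left to right, is an electrocyclic ring opening of a cyclobutenone to a vinylketene. The drawn structures name the changes: C9-C1 breaks, C9-C5 rises to a double bond, C4-C1 rises to a double bond and C5-C4 drops to a single bond. The oxygen stays on C9, and the trifluoromethyl group stays on C4.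

The forecaster reasoned that a carbon-silicon bond beta to the forming pi bond should lower the barrier slightly against a plain alkyl group. It reasoned that the trifluoromethyl group should weaken the ring slightly. The forecaster argued that opening the four-membered ring should release energy. It thought that a sigma bond would be traded for a pi bond within a cumulene. The forecaster concluded that the whole step should be slightly uphill in electronic energy.

Unless something else is named, an energy here is an electronic energy at ωB97M-V/def2-TZVP on geometries from B3LYP-D3(BJ)/def2-SVP in the gas phase, and a barrier is counted from the reactant at its lowest located minimum. The bare electronic energy is the place to start, and the calculation gives a barrier in electronic energy above the reactant at its lowest located minimum at ωB97M-V/def2-TZVP//B3LYP-D3(BJ)/def2-SVP in the gas phase that comes to 26.7 kcal/mol. The blind forecast of 28.0 kcal/mol for the barrier in electronic energy above the reactant at its lowest located minimum at ωB97M-V/def2-TZVP//B3LYP-D3(BJ)/def2-SVP in the gas phase was 1.3 kcal/mol too high, which counts as a hit.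

The saddle point stays the same from here on, and only the kind of energy changes. Zero-point energy comes in first, with a barrier in electronic energy with zero-point energy above the reactant at its lowest located minimum at ωB97M-V/def2-TZVP//B3LYP-D3(BJ)/def2-SVP in the gas phase that comes to 24.9 kcal/mol. Enthalpy is the next kind, and it brings a barrier in enthalpy above the reactant at its lowest located minimum at ωB97M-V/def2-TZVP//B3LYP-D3(BJ)/def2-SVP in the gas phase that comes to 24.9 kcal/mol. Free energy gives a barrier in free energy (harmonic, 1 atm) above the reactant at its lowest located minimum at ωB97M-V/def2-TZVP//B3LYP-D3(BJ)/def2-SVP in the gas phase that comes to 25.1 kcal/mol. Measured on the geometry level itself, going from electronic energy to free energy (harmonic, 1 atm) at B3LYP-D3(BJ)/def2-SVP in the gas phase lowers the barrier, counted from the reactant at its lowest located minimum, by 1.6 kcal/mol. Treating the low modes after Grimme yields a barrier in free energy (low modes after Grimme, 1 atm) above the reactant at its lowest located minimum at ωB97M-V/def2-TZVP//B3LYP-D3(BJ)/def2-SVP in the gas phase that comes to 25.0 kcal/mol.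

The standard state of a free energy in a liquid medium fixes the concentration at which each species is counted, where a gas is counted at a fixed pressure. The harmonic treatment on the molar footing gives a barrier in free energy (harmonic, 1 M) above the reactant at its lowest located minimum at ωB97M-V/def2-TZVP//B3LYP-D3(BJ)/def2-SVP in the gas phase that comes to 25.1 kcal/mol. The Grimme treatment on that footing brings a barrier in free energy (low modes after Grimme, 1 M) above the reactant at its lowest located minimum at ωB97M-V/def2-TZVP//B3LYP-D3(BJ)/def2-SVP in the gas phase that comes to 25.0 kcal/mol.

Where the step leads is the last question. The path ends with a reaction energy of -4.9 kcal/mol in electronic energy between the minima at the two ends of the path at ωB97M-V/def2-TZVP//B3LYP-D3(BJ)/def2-SVP in the gas phase. The geometry level has a reaction energy of -6.6 kcal/mol in electronic energy between the minima at the two ends of the path at B3LYP-D3(BJ)/def2-SVP in the gas phase. The calculation also holds a reaction energy of -3.0 kcal/mol in electronic energy between the separate, relaxed molecules of the two sides at ωB97M-V/def2-TZVP//B3LYP-D3(BJ)/def2-SVP in the gas phase. The blind forecast of 4.0 kcal/mol for the reaction energy in electronic energy between the separate, relaxed molecules of the two sides at ωB97M-V/def2-TZVP//B3LYP-D3(BJ)/def2-SVP in the gas phase was 7.0 kcal/mol too high.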